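`O[CH:9]=[CH2:2].CC[CH:1]=O`

Question: what does replacing the ethyl group on C1 by a cis diazenyl group do to the addition of an aldehyde carbon-hydrogen bond across an enol?

Read the structures as drawn. In the ethyl member, `O[CH:9]=[CH2:2].CC[CH:1]=O>>CC[C:1](=O)[CH2:2][CH2:9]O`, the enol `[CH2:2]=[CH:9]O` meets the aldehyde `CC[CH:1]=O`. The hydroxyl group sits on C9, and C2 is the unsubstituted methylene end. C1 is the carbonyl carbon and carries H1 and the varied group. In the diazenyl (cis) member the aldehyde is `[H]/N=N\[CH:1]=O` and all else is unchanged. In both, C2-C1 forms, C9-H1 forms and C1-H1 breaks, and the reacting atoms make a ring of four atoms at the transition state. The varied group stands directly on C1, an atom that gains one bond and gives up another.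

The forecaster pictured the enol pushing electron density from C2 into C1 while H1 leaves C1 for C9. It reasoned that C1 should therefore be as electrophilic as possible. The forecaster thought the ethyl group would feed density to C1 and make H1 less willing to move. The diazenyl group was expected to pull density away from C1 and to loosen C1-H1. The forecaster expected the diazenyl member to have the lower barrier, by a noticeable gap.

On conventions, unless something else is named, an energy here is an electronic energy at ωB97M-V/def2-TZVP on geometries from B3LYP-D3(BJ)/def2-SVP in the gas phase, and a barrier is counted from the complex of the two partners. Which member: the blind forecast that the diazenyl (cis) member would have the lower barrier holds: the barrier in electronic energy above the complex of the two partners at ωB97M-V/def2-TZVP//B3LYP-D3(BJ)/def2-SVP in the gas phase for the ethyl member, 53.0 kcal/mol, is higher than that for the diazenyl (cis) member, 46.0 kcal/mol. Set side by side, the barrier in electronic energy above the complex of the two partners at ωB97M-V/def2-TZVP//B3LYP-D3(BJ)/def2-SVP in the gas phase of the ethyl member lies 7.0 kcal/mol above that of the diazenyl (cis) member. The blind forecast of 5.0 kcal/mol for the gap by which the diazenyl (cis) member would lie below the other, both barriers taken in electronic energy above the complex of the two partners at ωB97M-V/def2-TZVP//B3LYP-D3(BJ)/def2-SVP in the gas phase, came out 2.0 kcal/mol too small, which counts as a hit.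

Now the transition states, where by bond order is meant the Wiberg bond order in the IAO basis, at B3LYP-D3(BJ)/def2-SVP. The group stands on C1. The bond to ask about next is C2-C1: the share of its change in bond order that C2-C1 has made at the transition state of the diazenyl (cis) member, 81%, is larger than that at the transition state of the ethyl member, 73%. Within the ethyl member, at the transition state of the ethyl member, C1-H1 is less advanced than C2-C1, and at the transition state of the ethyl member, C9-H1 is less advanced than C2-C1. Within the diazenyl (cis) member, at the transition state of the diazenyl (cis) member, C1-H1 is less advanced than C2-C1, and at the transition state of the diazenyl (cis) member, C9-H1 is less advanced than C2-C1. For the remaining measures, the two members are about the same in the mean share of their change in bond order that the three forming and breaking bonds have made, the share of its change in bond order that C9-H1 has made and the share of its change in bond order that C1-H1 has made, all at the transition state. On how evenly the bonds change, the synchronicity at the transition state of the ethyl member, 0.63, is larger than that at the transition state of the diazenyl (cis) member, 0.54. As to position along the path, the transition state is central in both members. Where the step ends: the reaction energy in electronic energy between the minima at the two ends of the path at ωB97M-V/def2-TZVP//B3LYP-D3(BJ)/def2-SVP in the gas phase for the diazenyl (cis) member, -22.7 kcal/mol, and that for the ethyl member, -22.3 kcal/mol, are about the same.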